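`COC(=O)c1ccc([C:3]2=[CH:9][C@@H:2]3O[C@H:1]2[CH:7]=[CH:6]3)cc1`

The reacting carbon C3 carries a phenyl ring with a methyl ester group at the opposite ring position, and C3 is doubly bonded to C9, which bears one hydrogen. C1 and C2 are the bridgeheads: a single oxygen links them, C1 is also bonded to C3 and C7, and C2 is also bonded to C9 and C6. C6 and C7 share a second double bond. The reaction reads `COC(=O)c1ccc([C:3]2=[CH:9][C@@H:2]3O[C@H:1]2[CH:7]=[CH:6]3)cc1>>COC(=O)c1ccc([C:3]#[CH:9])cc1.o1[cH:2][cH:6][cH:7][cH:1]1`. The step drawn here, read from left to right, is a retro-Diels-Alder loss of an alkyne from a 7-oxanorbornadiene to a furan. Across the two sides, C1-C3 and C2-C9 break, and C3-C9 rises to a triple bond. The ring holding C1, C2, C6, C7 and the oxygen leaves as furan, and the alkyne keeps the aryl group on C3.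

The forecaster reasoned that the step would trade a bicyclic alkene for a furan ring and a triple bond. The forecaster assumed that an adduct of this kind would normally lie below its components. It reasoned that the gain of the furan ring and the release of the bicyclic framework would offset much of that, and that the fragmentation would stay uphill in electronic energy. The forecaster thought the forward addition of furan to the alkyne would need a barrier of its own. It reasoned that the climb back would be that barrier plus the uphill reaction energy, and that the aryl and ester groups would help the transition state slightly.

The height of the saddle point depends on what is quoted as the barrier. The level is ωB97M-V/def2-TZVP//B3LYP-D3(BJ)/def2-SVP in the gas phase and the energies are given in electronic energy, unless something else is named; a barrier is counted from the reactant at its lowest located minimum. The calculation arrives at a 41.9 kcal/mol barrier in electronic energy above the reactant at its lowest located minimum at ωB97M-V/def2-TZVP//B3LYP-D3(BJ)/def2-SVP in the gas phase. On the height of the climb, the blind forecast of 38.0 kcal/mol for the barrier in electronic energy above the reactant at its lowest located minimum at ωB97M-V/def2-TZVP//B3LYP-D3(BJ)/def2-SVP in the gas phase came out 3.9 kcal/mol too low.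

Zero-point vibration comes next, and the step shows a 39.1 kcal/mol barrier in electronic energy with zero-point energy above the reactant at its lowest located minimum at ωB97M-V/def2-TZVP//B3LYP-D3(BJ)/def2-SVP in the gas phase. The enthalpy of activation is the difference in enthalpy between the saddle point and the reactant, with the vibrational and thermal terms included in both. The saddle point then stands at a 39.7 kcal/mol barrier in enthalpy above the reactant at its lowest located minimum at ωB97M-V/def2-TZVP//B3LYP-D3(BJ)/def2-SVP in the gas phase. Next comes a 37.9 kcal/mol barrier in free energy (harmonic, 1 atm) above the reactant at its lowest located minimum at ωB97M-V/def2-TZVP//B3LYP-D3(BJ)/def2-SVP in the gas phase. The treatment of the low modes enters in a 38.3 kcal/mol barrier in free energy (low modes after Grimme, 1 atm) above the reactant at its lowest located minimum at ωB97M-V/def2-TZVP//B3LYP-D3(BJ)/def2-SVP in the gas phase. The other standard state appears in a 37.9 kcal/mol barrier in free energy (harmonic, 1 M) above the reactant at its lowest located minimum at ωB97M-V/def2-TZVP//B3LYP-D3(BJ)/def2-SVP in the gas phase. Both changes at once give a 38.3 kcal/mol barrier in free energy (low modes after Grimme, 1 M) above the reactant at its lowest located minimum at ωB97M-V/def2-TZVP//B3LYP-D3(BJ)/def2-SVP in the gas phase.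

The same geometries can also be evaluated with other methods: the barrier in electronic energy above the reactant at its lowest located minimum in the gas phase, always with the saddle point and the minima on both sides as optimised at B3LYP-D3(BJ)/def2-SVP, comes to 34.6 kcal/mol at B3LYP-D3(BJ)/def2-SVP, 35.2 kcal/mol at B3LYP/6-31G(d), 42.4 kcal/mol at ωB97X-D/def2-SVP and 41.9 kcal/mol at ωB97M-V/def2-TZVP. In the first comparison, in electronic energy in the gas phase, the change from B3LYP-D3(BJ)/def2-SVP to B3LYP/6-31G(d)//B3LYP-D3(BJ)/def2-SVP moves the barrier, counted from the reactant at its lowest located minimum, by 0.6 kcal/mol, which counts as about the same. In the second comparison, in electronic energy in the gas phase, the change from B3LYP-D3(BJ)/def2-SVP to ωB97X-D/def2-SVP//B3LYP-D3(BJ)/def2-SVP raises the barrier, counted from the reactant at its lowest located minimum, by 7.8 kcal/mol.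

The step ends with an 8.9 kcal/mol reaction energy in electronic energy between the minima at the two ends of the path at ωB97M-V/def2-TZVP//B3LYP-D3(BJ)/def2-SVP in the gas phase. The same two minima show a 5.2 kcal/mol reaction energy in electronic energy between the minima at the two ends of the path at B3LYP-D3(BJ)/def2-SVP in the gas phase. The separated products come to a 14.4 kcal/mol reaction energy in electronic energy between the separate, relaxed molecules of the two sides at ωB97M-V/def2-TZVP//B3LYP-D3(BJ)/def2-SVP in the gas phase. The blind forecast of 17.0 kcal/mol for the reaction energy in electronic energy between the separate, relaxed molecules of the two sides at ωB97M-V/def2-TZVP//B3LYP-D3(BJ)/def2-SVP in the gas phase came out 2.6 kcal/mol too high.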